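`FC(F)(F)c1cccc([CH2:7][C:8]Cl)c1`

Which of H7-C8 and H7-C7 has to be made, and which has to be broken, in `FC(F)(F)c1cccc([CH2:7][C:8]Cl)c1>>FC(F)(F)c1cccc(/[CH:7]=[CH:8]/Cl)c1`? The step drawn here, read from left to right, is a 1,2-shift of hydrogen in a singlet carbene. H7-C8 is the new bond on the product side and H7-C7 is the one that is gone: H7 passes from C7 to C8. C7-C8 rises to a double bond. The reactant is a benzene ring with two substituents set meta to each other, a trifluoromethyl group on one ring carbon and a two-carbon side chain on the other. C7, the side-chain carbon attached to the ring, is a methylene carbon carrying H7 and one further hydrogen. C8, the carbene carbon at the end of the chain, has two bonds as drawn, one to C7 and one to chlorine. The product is a vinyl chloride on the same aryl group, a styrene with chlorine at the end of its alkene. In it, C7 carries the ring and one hydrogen, while C8 carries chlorine and the former H7. The ring on C7 and the chlorine on C8 are drawn trans across the alkene.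

Each reaction energy is taken between the reactant and the product, each at its lowest located minimum; both levels are run on one set of geometries, from B3LYP-D3(BJ)/def2-SVP; the comparison is of electronic energies in the gas phase. From B3LYP-D3(BJ)/def2-SVP to B3LYP-D3(BJ)/def2-TZVP this step's reaction energy goes from -64.0 kcal/mol to -62.5 kcal/mol: a shift of +1.5 kcal/mol. Over 117 counted steps of this class, the shift has a median of +1.5 kcal/mol, eight of ten from +0.7 kcal/mol to +2.2 kcal/mol; among those counted, this step lies inside that span. With a further step of this class in hand, its reaction energy at B3LYP-D3(BJ)/def2-SVP plus 1.5 kcal/mol stands for the one at B3LYP-D3(BJ)/def2-TZVP, usually to within 0.8 kcal/mol, that span's farthest reach from its median; the margin tells how well the one level can stand in for the other in this class, not how accurate either is. Worked on this step, -64.0 kcal/mol plus 1.5 kcal/mol makes -62.5 kcal/mol: the value at B3LYP-D3(BJ)/def2-TZVP, to the tenth.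

How often such an estimate holds was counted on some computed cases of the class; for further cases it may hold less often.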